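`C[N+:2]([C-:8](c1ccccc1F)[CH:4]=[CH2:7])=[CH2:3]>>C[N:2]1[C:8](c2ccccc2F)=[CH:4][CH2:7][CH2:3]1`

`C[N+:2]([C-:8](Oc1ccccc1)[CH:4]=[CH2:7])=[CH2:3]>>C[N:2]1[C:8](Oc2ccccc2)=[CH:4][CH2:7][CH2:3]1`

As drawn, from left to right, either reaction is a 1,5-electrocyclisation of a C-vinyl azomethine ylide.

The same chain of atoms reacts in the 2-fluorophenyl member and the phenoxy member: C3, N2, C8, C4, C7. In each starting molecule N2 carries a methyl group and a formal plus charge, and it is double-bonded to the methylene carbon C3. C8 carries the formal minus charge and is joined to N2 and to the vinyl group, where C4 is double-bonded to the end carbon C7. The two ends of the chain link up: C3-C7 is the one new bond, and no bond breaks. In the same step N2-C3 drops to a single bond, C4-C7 drops to a single bond, and C8-C4 rises to a double bond. The one thing changed is the group on C8. The 2-fluorophenyl member has a benzene ring bonded to C8 through carbon, with fluorine on the ring position next to the attachment point. The phenoxy member has an oxygen on C8, and that oxygen carries a phenyl ring. C8 is bonded to neither C3 nor C7: N2 stands between it and C3, and C4 between it and C7. Each product is a neutral five-membered ring with one nitrogen. The ring runs N2, C3, C7, C4, C8, with the methyl group on N2 and the changed group on C8.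

The numbers compared are electronic energies at B3LYP-D3(BJ)/def2-SVP; the energies in both media rest on the geometries optimised in the gas phase; the two barriers have one kind of zero: the reactant at its lowest located minimum; at 1.0 kcal/mol or less a gap counts as too close to call. The 2-fluorophenyl member comes to a barrier of 12.0 kcal/mol in the gas phase, the phenoxy member to one of 11.7 kcal/mol: the two lie 0.3 kcal/mol apart, too close to call. In a conductor-like polarizable continuum model of acetonitrile the barrier is 11.8 kcal/mol for the 2-fluorophenyl member and 13.3 kcal/mol for the phenoxy member; between the two lies a gap of 1.5 kcal/mol, the 2-fluorophenyl member being the lower. Set against the gas phase, the conductor-like model of acetonitrile moves the 2-fluorophenyl member's barrier by -0.2 kcal/mol and the phenoxy member's by +1.6 kcal/mol; with its sign, as the phenoxy member's barrier less the 2-fluorophenyl member's, the gap reads -0.3 kcal/mol and then +1.5 kcal/mol: a move of 1.8 kcal/mol. For the 123 pairs counted in this class, which 79 reactions make up, the sizes of the moves have these medians: 0.3 kcal/mol for a barrier, 0.2 kcal/mol for a gap; for eight of ten gaps the move is 1.0 kcal/mol or less; among the 61 pairs with a called gap in the gas phase the order is the same in the conductor-like model of acetonitrile for 44, the other way round for none and too close to call for 17; this pair is among those counted. Where a further pair of the class comes in, the gap in the gas phase carries over to the conductor-like model of acetonitrile as it is, within 1.0 kcal/mol in eight cases of ten; against a gap's 0.2 kcal/mol, a barrier's own median move is 0.3 kcal/mol: more, but not twice as much; none of these numbers says how accurate the continuum model is. With 1.8 kcal/mol, the move of this pair's gap lies beyond the 1.0 kcal/mol that eight of ten keep; in the gas phase the two are too close to call; in the conductor-like model of acetonitrile the 2-fluorophenyl member has the lower barrier.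

How often such an estimate holds was counted on some computed cases of the class; for further cases it may hold less often.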